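`CCOC[C:2]#[CH:9].C[S:1][OH:3]>>CCOC[C:2](=[CH2:9])[S@@:1](C)=[O:3]`

`FC(F)(F)c1cccc(C[C:2]#[CH:9])c1.C[S:1][OH:3]>>C[S@@:1]([C:2](Cc1cccc(C(F)(F)F)c1)=[CH2:9])=[O:3]`

One class holds both reactions shown: taken from left to right as drawn, either one is a syn addition of a sulfenic acid to an alkyne over five centres, giving the vinyl sulfoxide.

The ethoxy member and the 3-(trifluoromethyl)phenyl member share one partner and one set of bond changes. On the left-hand side of each stands the same sulfenic acid, in which S1 carries a methyl group and O3, and O3 carries H3. Beside it stands a terminal alkyne whose triple bond joins C2 to C9, with C9 at the chain end bearing one hydrogen. On the right-hand side of each stands a single molecule, the vinyl sulfoxide.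

Two bonds form: C9-H3, which places H3 on the terminal carbon, and C2-S1, which joins sulfur to the internal alkyne carbon. One bond breaks: O3-H3, which leaves O3 on sulfur with no hydrogen. The bond C9-C2, triple on the left-hand side, is drawn double on the right-hand side, where C9 is a methylene end with two hydrogens. The sulfur-oxygen bond, single on the left-hand side, is drawn double on the right-hand side.

The two members differ in one group: an ethoxy group in the ethoxy member, a 3-(trifluoromethyl)phenyl ring in the 3-(trifluoromethyl)phenyl member. In both reactions this group stands on the methylene carbon attached to C2, on the left-hand side and on the right-hand side alike. One carbon therefore lies between the group and C2.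

The four reaction energies are electronic energies, computed for the gas phase; the structures of reactants and products were optimised once, at B3LYP-D3(BJ)/def2-SVP, and both levels use them; lower means more negative or less positive, and a lower member is named only where the two differ by more than 1.0 kcal/mol; for both members the reaction energy is taken between the separate, relaxed molecules of the two sides, right-hand side less left-hand side.

Taken at B3LYP/def2-SVP, the reaction energy is -21.8 kcal/mol in the ethoxy member's case and -19.7 kcal/mol in the 3-(trifluoromethyl)phenyl member's: a difference of 2.1 kcal/mol, and the ethoxy member lies lower.

At B3LYP-D3(BJ)/def2-SVP the reaction energy of the ethoxy member is -29.7 kcal/mol and that of the 3-(trifluoromethyl)phenyl member -29.1 kcal/mol, 0.6 kcal/mol from each other: no lower member is named.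

Run the 3-(trifluoromethyl)phenyl member's reaction forwards and the ethoxy member's backwards, on paper: the energy of that exchange is the 3-(trifluoromethyl)phenyl member's reaction energy less the ethoxy member's.

From B3LYP/def2-SVP to B3LYP-D3(BJ)/def2-SVP, -7.9 kcal/mol is the shift of the ethoxy member's reaction energy and -9.4 kcal/mol that of the 3-(trifluoromethyl)phenyl member's; with its sign, the difference is +2.1 kcal/mol before and +0.6 kcal/mol after the change, 1.5 kcal/mol apart.

For 217 pairs from 172 reactions of the class, by size, reaction energies shift by 6.9 kcal/mol in the median and differences change by 0.4 kcal/mol; eight in ten differences change by no more than 0.9 kcal/mol; for the 141 pairs that can be ranked at B3LYP/def2-SVP, the ranking at B3LYP-D3(BJ)/def2-SVP is the same in 129, reversed in none and too close to call in 12; this pair is part of that count.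

For one more pair from the class, carry the difference at B3LYP/def2-SVP over unchanged; eight times out of ten the difference at B3LYP-D3(BJ)/def2-SVP lies within 0.9 kcal/mol of that; the lower member stays the lower in 129 of 141 pairs that can be ranked; the 0.4 kcal/mol of a difference compares with 6.9 kcal/mol for a reaction energy on its own: at least double; agreement between the two settings is counted; the accuracy of either level is a separate matter.

This pair's own difference changes by 1.5 kcal/mol between the two settings, outside the rule's 0.9 kcal/mol; and a ranking is possible at B3LYP/def2-SVP (the ethoxy member lower) but not at B3LYP-D3(BJ)/def2-SVP.

How often such an estimate holds was counted on some computed cases of the class; for further cases it may hold less often.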